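Take a pencil and look at the drawing, because most of what you need to begin with sits there. The reactant `O=[C:1]1[CH2:3][CH:2]=[C:6](c2ccc(Cl)cc2)[CH2:5][O:4]1` is a six-membered ring that holds an ester group. Count round the ring and you meet a carbonyl carbon, a methylene, two alkene carbons, a second methylene and the ring oxygen. C1 is the carbonyl carbon, and O4 is the ring oxygen bonded to it. C3 is the methylene between C1 and C2. C5 is the methylene between O4 and C6. C6 carries the chlorophenyl ring, and the ring double bond joins it to C2.

What has to happen to reach `O=[C:1]=[O:4]` and the diene `[CH2:3]=[CH:2][C:6](=[CH2:5])c1ccc(Cl)cc1`? The bonds C3-C1 and C5-O4 break. C3-C2 rises to a double bond, C6-C5 rises to a double bond, O4-C1 rises to a double bond, and C2-C6 drops to a single bond. Read the drawing again with the products beside it: the carbonyl carbon leaves with both its oxygens, and C3, C2, C6 and C5 stay in one chain with the chlorophenyl ring on C6. As drawn, from left to right, this step is a retro-hetero-Diels-Alder loss of carbon dioxide from a 3,6-dihydro-2-pyranone to a diene.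

Before you see a single number, ask yourself four things: how many stages does the path have, which breaking bond moves first, where on the path does the saddle sit, and how high does it stand? Here is what a forecaster expected from the structures alone. The forecaster reasoned that the electrons would reorganise in a cyclic array, and it concluded that a single transition state with no intermediate would connect the two ends. The forecaster thought C5-O4 the more polarisable bond, and it expected that bond to lengthen first. It reasoned, mistakenly, that electron deficiency developing at C5 and C6 would spread into the chlorophenyl ring (an allyl unit shares such a charge between its ends, here C5 and C2, not with the middle carbon C6 or a ring on it), and on that premise it expected that C3-C1 would get less help and would lag. The forecaster reasoned that the two ends would lie close in energy, and it concluded that the transition state would sit near the middle of the path. The forecaster judged the fragmentation thermally demanding because both ring bonds would have to break. It expected the aryl ring and the allylic character of C5 to lower that cost. It also guessed a figure for the barrier.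

Now turn to the calculation. Energies are given in electronic energy at B3LYP-D3(BJ)/def2-SVP in the gas phase, unless something else is named, and a barrier is counted from the minimum at the reactant end of the path. By bond order is meant the Wiberg bond order in the IAO basis, by charge the IAO charge. How many stages do you find? The blind forecast that the path would run in one stage holds: the path runs in one stage.

Walk along that path from the reactant end and keep your eye on the two ring bonds that break. At 2% of the stretch of the path in which the bonds change the electronic energy at B3LYP-D3(BJ)/def2-SVP in the gas phase is 11.6 kcal/mol above the minimum at the reactant end of the path, with C3-C1 at 1.53 Å (bond order 0.93), C5-O4 at 1.60 Å (0.85).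

Now move on to the summit. Where does it stand on the path? The transition state lies at 52% of the stretch of the path in which the bonds change. The blind forecast that the transition state would be central holds: judged by how far the bond changes have come, the transition state is central.

How high is that saddle? The climb comes out as a barrier in electronic energy above the minimum at the reactant end of the path at B3LYP-D3(BJ)/def2-SVP in the gas phase that comes to 41.2 kcal/mol. Beside it stands a barrier in electronic energy above the minimum at the reactant end of the path at ωB97M-V/def2-TZVP//B3LYP-D3(BJ)/def2-SVP in the gas phase that comes to 46.4 kcal/mol. The blind forecast of 33.0 kcal/mol for the barrier in electronic energy above the minimum at the reactant end of the path at B3LYP-D3(BJ)/def2-SVP in the gas phase lies 8.2 kcal/mol under the calculated value.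

Do the two bonds change together or one after the other? Take the carbon-oxygen bond and then the carbon-carbon bond, each at the midpoint of its own change. C5-O4 reaches half of its change at 41% of the stretch of the path in which the bonds change. C3-C1 reaches half of its change at 58% of that stretch. The sequence: the blind forecast that C5-O4 would change before C3-C1 along the path holds: along the path C3-C1 lags behind C5-O4.

Go on past the saddle and read the same two bonds once more. At 77% of the stretch of the path in which the bonds change the electronic energy at B3LYP-D3(BJ)/def2-SVP in the gas phase is 31.2 kcal/mol above the minimum at the reactant end of the path, with C3-C1 at 2.10 Å (bond order 0.23), C5-O4 at 2.32 Å (0.07). The point at 77% of that stretch is not the path's end: its energy stands 30.9 kcal/mol above the minimum at the product end of the path. The step as a whole comes with a 0.3 kcal/mol reaction energy in electronic energy between the minima at the two ends of the path at B3LYP-D3(BJ)/def2-SVP in the gas phase.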